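All four paths start from the same two molecules and build the same kind of ring. One molecule is `Cl[C:7]1=[CH:1]C[CH:3]=[CH:8]1`, a five-membered carbon ring with a methylene group between C1 and C3 and a chlorine atom on C7. Its two carbon-carbon double bonds are C1-C7 and C3-C8, joined through the single bond C7-C8. The other molecule is `C/[N:6]=[CH:4]/c1cccc(C#N)c1`, in which the double bond C4-N6 carries a methyl group on N6 and a phenyl ring with a cyano group on C4. On every path, C1 and C3 each take one end of C4-N6, and two bonds form. In the product, C4-N6 drops to a single bond, C1-C7 and C3-C8 each drop to a single bond, and C7-C8 rises to a double bond. The methylene group stays in place as a bridge between C1 and C3. At the transition state the reacting atoms form a ring of six atoms on all four paths.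

The paths part over which atom meets which. On the two para paths, drawn for the exo case as `Cl[C:7]1=[CH:1]C[CH:3]=[CH:8]1.C/[N:6]=[CH:4]/c1cccc(C#N)c1>>C[N:6]1[C@@H:1]2C[C@@H:3]([CH:8]=[C:7]2Cl)[C@@H:4]1c1cccc(C#N)c1`, C3-C4 and C1-N6 form. On the two meta paths, drawn for the exo case as `Cl[C:7]1=[CH:1]C[CH:3]=[CH:8]1.C/[N:6]=[CH:4]/c1cccc(C#N)c1>>C[N:6]1[C@@H:3]2C[C@@H:1]([C:7](Cl)=[CH:8]2)[C@@H:4]1c1cccc(C#N)c1`, C1-C4 and C3-N6 form. Each pair divides again into an exo and an endo path, with the same new bonds and products that differ in the stereocentres at C1 and C3. Three questions stay open. How far have the forming bonds come at each transition state? How high is each barrier? What do the reaction energies look like beside those barriers?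

For what comes next on the forming bonds, bond orders are Wiberg bond orders in the IAO basis, at B3LYP-D3(BJ)/def2-SVP. In the para pair, the optimised exo structure has 2.24 Å for C3-C4 and 1.98 Å for C1-N6 at the transition state of the exo para path. C3-C4 has covered 39% of the way to its product bond order, and C1-N6 has covered 49% of the way to its product bond order. The endo counterpart comes to 2.28 Å for C3-C4 and 1.95 Å for C1-N6 at the transition state of the endo para path. C3-C4 has covered 38% of the way to its product bond order, and C1-N6 has covered 52% of the way to its product bond order. The meta pair carries its new bonds on the crossed atoms, and the endo structure there has 2.38 Å for C1-C4 and 1.87 Å for C3-N6 at the transition state of the endo meta path. C1-C4 has covered 34% of the way to its product bond order, and C3-N6 has covered 56% of the way to its product bond order. The exo counterpart shows 2.18 Å for C1-C4 and 2.01 Å for C3-N6 at the transition state of the exo meta path. C1-C4 has covered 42% of the way to its product bond order, and C3-N6 has covered 48% of the way to its product bond order.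

Now the barriers, all four counted from one pair of molecules. For the energies in this passage, unless the sentence names something else, read every energy as electronic energy at ωB97M-V/def2-TZVP on geometries from B3LYP-D3(BJ)/def2-SVP in the gas phase and every barrier as measured from the separated molecules. In rising order of the barrier in electronic energy above the separated molecules at ωB97M-V/def2-TZVP//B3LYP-D3(BJ)/def2-SVP in the gas phase: the exo meta path, 21.7 kcal/mol, and the exo para path, 22.6 kcal/mol, about the same; the endo meta path, 24.0 kcal/mol; the endo para path, 25.2 kcal/mol. For the two exo paths, the barrier in electronic energy above the separated molecules at ωB97M-V/def2-TZVP//B3LYP-D3(BJ)/def2-SVP in the gas phase of the exo para path and that of the exo meta path lie 0.9 kcal/mol apart, which counts as about the same. The exo meta path and the exo para path lie too close to name a winner. The endo paths can each be set beside the exo meta path: the barrier in electronic energy above the separated molecules at ωB97M-V/def2-TZVP//B3LYP-D3(BJ)/def2-SVP in the gas phase of the endo meta path lies 2.3 kcal/mol above that of the exo meta path, and the barrier in electronic energy above the separated molecules at ωB97M-V/def2-TZVP//B3LYP-D3(BJ)/def2-SVP in the gas phase of the endo para path lies 3.5 kcal/mol above that of the exo meta path.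

Where along the path do the four transition states stand? The transition state is central in all four paths. And on the endo meta path, which forming bond has come further? At the transition state of the endo meta path, C3-N6 is further along than C1-C4.

Now the reaction energies. In rising order of the reaction energy in electronic energy between the separate, relaxed molecules of the two sides at ωB97M-V/def2-TZVP//B3LYP-D3(BJ)/def2-SVP in the gas phase: the exo para path, -18.5 kcal/mol, and the exo meta path, -18.4 kcal/mol, about the same; the endo meta path, -16.7 kcal/mol, and the endo para path, -16.4 kcal/mol, about the same. Does the reaction energy go along with the barrier here? Among the four paths, in every pair that differs in both, the lower barrier in electronic energy above the separated molecules at ωB97M-V/def2-TZVP//B3LYP-D3(BJ)/def2-SVP in the gas phase goes with the lower reaction energy between the separate, relaxed molecules of the two sides; in one further pair the barrier differs though the reaction energy does not.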